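`CC(=O)Oc1ccccc1-[c:9]1[n:7][n:6][n:2](C)[n:5]1>>CC(=O)Oc1ccccc1[C:9]#[N+:5][N-:2]C.[N:7]#[N:6]`

`C[n:2]1[n:6][n:7][c:9](-c2ccccc2-c2ccccc2)[n:5]1>>C[N-:2][N+:5]#[C:9]c1ccccc1-c1ccccc1.[N:6]#[N:7]`

One class holds both reactions shown: taken from left to right as drawn, either one is a loss of dinitrogen from a 2-substituted tetrazole to a nitrile imine.

One group is swapped between these two drawings: the acetoxy member carries an acetoxy group where the phenyl member carries a phenyl group. On the left-hand side of each reaction stands one molecule, a benzene ring with that group on one carbon and a tetrazole on the neighbouring carbon. The tetrazole is a five-membered ring of C9, N7, N6, N2 and N5, with a methyl group on N2 and with C9 as the ring atom bonded to the benzene ring. On the right-hand side stand two molecules: dinitrogen, made up of N6 and N7, and the nitrile imine, an open chain of C9, N5 and N2. In both members C9-N7 and N2-N6 are gone, and the five-membered ring is open. No new pair of atoms is joined. C9-N5 is drawn as a triple bond on the right-hand side, and N6-N7 is drawn as a triple bond there too. N5 bears a formal plus charge on that side and N2 a formal minus charge. The swapped group stands on none of these atoms and on no neighbour of them. On both sides of each reaction, C9 is bonded to a benzene carbon and the group stands on the next carbon of that ring, two bonds from C9: the acetoxy group through its oxygen, the phenyl group through one of its ring carbons.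

Reactants and products keep the structures optimised at B3LYP-D3(BJ)/def2-SVP, at whichever level their energy is computed; lower means more negative or less positive, and a lower member is named only where the two differ by more than 1.0 kcal/mol; neither the kind of energy nor the medium changes: each number is an electronic reaction energy in the gas phase; a reaction energy is, for both members, the difference between the separate, relaxed molecules of the two sides, left-hand side subtracted from right-hand side.

At B3LYP-D3(BJ)/def2-SVP the acetoxy member shows a reaction energy of 24.3 kcal/mol, the phenyl member one of 23.1 kcal/mol: a difference of 1.2 kcal/mol, and the phenyl member lies lower.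

At B3LYP-D3(BJ)/def2-TZVP the reaction energy of the acetoxy member is 17.2 kcal/mol and that of the phenyl member 16.3 kcal/mol; neither is named as the lower, since 0.9 kcal/mol is too close to call.

The difference, the phenyl member's reaction energy less the acetoxy member's, is what a formal exchange would cost or give: the phenyl member's reaction forwards together with the acetoxy member's backwards.

From B3LYP-D3(BJ)/def2-SVP to B3LYP-D3(BJ)/def2-TZVP, -7.1 kcal/mol is the shift of the acetoxy member's reaction energy and -6.8 kcal/mol that of the phenyl member's; that takes the difference from -1.2 kcal/mol to -0.9 kcal/mol: a change of 0.3 kcal/mol.

Within the class (46 counted pairs from 46 reactions), signs aside, the median is 6.8 kcal/mol for a reaction energy's shift and 0.3 kcal/mol for a difference's change, and 0.8 kcal/mol bounds the change in eight pairs out of ten; for the 29 pairs that can be ranked at B3LYP-D3(BJ)/def2-SVP, the ranking at B3LYP-D3(BJ)/def2-TZVP is the same in 24, reversed in none and too close to call in 5; this pair was itself counted.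

On a further pair from this class, the difference at B3LYP-D3(BJ)/def2-TZVP can be put equal to the one at B3LYP-D3(BJ)/def2-SVP, a rule that is off by 0.8 kcal/mol or less eight times out of ten; the lower member stays the lower in 24 of 29 pairs that can be ranked; for a single reaction energy the median shift is 6.8 kcal/mol, two times the difference's 0.3 kcal/mol or more; agreement between the two settings is counted; the accuracy of either level is a separate matter.

The rule, applied to this pair, misses by 0.3 kcal/mol, within the 0.8 kcal/mol allowed; and a ranking is possible at B3LYP-D3(BJ)/def2-SVP (the phenyl member lower) but not at B3LYP-D3(BJ)/def2-TZVP.

How often such an estimate holds was counted on some computed cases of the class; for further cases it may hold less often.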